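The bonds to be made and broken can be read from the drawn reaction, `[CH:8]#[N+:4][NH-:7].COC[C:6](C(=O)OC)=[CH2:9]>>COC[C@:6]1(C(=O)OC)[CH:8]=[N:4][NH:7][CH2:9]1`. As drawn, from left to right, this step is a 1,3-dipolar cycloaddition of a nitrile imine to an alkene. The nitrile imine `[CH:8]#[N+:4][NH-:7]` is a chain of three heavy atoms, C8, N4 and N7, with a formal positive charge on N4 and a formal negative charge on N7; C8 and N7 each carry one hydrogen. The alkene `[CH2:9]=[C:6](COC)C(=O)OC` has a methylene end, C9, double-bonded to C6, and C6 bears a methoxymethyl group and a methyl ester group. Two bonds form: C8-C6 joins the carbon end of the nitrile imine to the substituted alkene carbon, and N7-C9 joins its negatively charged nitrogen to the methylene end. C8-N4 drops to a double bond, and C6-C9 drops to a single bond. The product `COC[C@:6]1(C(=O)OC)[CH:8]=[N:4][NH:7][CH2:9]1` is a ring of five atoms with no formal charge, and C6 is drawn in it with one configuration. At the saddle point the reacting atoms form a ring of five atoms, and the ester carbonyl group on C6 is s-trans, with its oxygen on the side of its bond to C6 away from the double bond C6-C9. Every structure stays as optimised in the gas phase; a solvent model changes the energy alone; every barrier is taken from the separated molecules; the level is B3LYP-D3(BJ)/def2-SVP throughout, and the kind of energy is electronic. For this step a barrier of 2.2 kcal/mol in the gas phase stands beside one of 2.6 kcal/mol in a conductor-like polarizable continuum model of toluene; the shift with the change of medium is +0.4 kcal/mol. Taking the 217 counted steps of the class together, the barrier shifts by a median of +1.2 kcal/mol, in eight of ten steps by +0.8 kcal/mol to +1.7 kcal/mol; this step, itself counted, lies below that span. Should a further step of the class come up, to get the barrier in the conductor-like model of toluene, add 1.2 kcal/mol to the one in the gas phase; the margin that goes with the estimate is 0.5 kcal/mol, the farthest that the span runs from its median; the margin is on the shift alone, not on how true the continuum model is. Worked through for this step, 2.2 kcal/mol plus 1.2 kcal/mol equals 3.4 kcal/mol, beside 2.6 kcal/mol computed in the conductor-like model of toluene, a distance of 0.8 kcal/mol, outside the margin; had nothing been added, only 0.4 kcal/mol would lie between the two: this step is served better without the rule.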